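`CC[C:7]#[N+:2][N-:3]/[C:8](OC)=[N:5]/C`

An ethyl group sits on C7, a methyl group on N5 and a methoxy group on C8 in the step as drawn, `CC[C:7]#[N+:2][N-:3]/[C:8](OC)=[N:5]/C>>CC[c:7]1[n:2][n:3][c:8](OC)[n:5]1C`. The step drawn here, read from left to right, is a ring closure of an N-imidoyl nitrile imine to a 4H-1,2,4-triazole. The reactant `CC[C:7]#[N+:2][N-:3]/[C:8](=[N:5]/C)OC` is an open chain with no ring in it. C7 is triply bonded to N2, and N2 bears a formal positive charge. N2 is singly bonded to N3, which bears a formal negative charge. N3 is singly bonded to C8, and C8 is doubly bonded to N5. The product `CC[c:7]1[n:2][n:3][c:8](OC)[n:5]1C` is a five-membered ring with no formal charges on it. Both sides of the drawing hold the same atoms: no second molecule joins, and no atom leaves. The new bond is C7-N5, it closes the ring, and no bond breaks. Going round from C7, the ring runs through N2, N3, C8 and N5, then back to C7. In the drawn ring, C7-N2 is a double bond where the chain has a triple bond. N3-C8 rises to a double bond. C8-N5 drops to a single bond. N5 now has three single bonds, to C7, to C8 and to the methyl carbon. Both levels are run on one set of geometries, from B3LYP-D3(BJ)/def2-SVP; each reaction energy is taken between the reactant and the product, each at its lowest located minimum; the comparison is of electronic energies in the gas phase. The reaction energy of this step is -52.6 kcal/mol at B3LYP-D3(BJ)/def2-SVP, -59.2 kcal/mol at ωB97M-V/def2-TZVP; that is a shift of -6.6 kcal/mol. Within the class, over 65 counted steps, shifts run from -8.4 kcal/mol to -6.3 kcal/mol in eight cases of ten, with a median of -7.5 kcal/mol; this step is among those counted and lies inside that span. For a further step of this class, the class's rule gives that step's reaction energy at ωB97M-V/def2-TZVP as the one at B3LYP-D3(BJ)/def2-SVP less 7.5 kcal/mol, allowing 1.2 kcal/mol (how far that span reaches from its median); it is the shift's spread that the margin measures: how near either level comes to the true value is another matter. Worked on this step, -52.6 kcal/mol less 7.5 kcal/mol makes -60.1 kcal/mol, where ωB97M-V/def2-TZVP gives -59.2 kcal/mol; the two values lie 0.9 kcal/mol apart, inside the margin; if the 7.5 kcal/mol is left out, the gap comes to 6.6 kcal/mol.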